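What happens in `CC(C)(C)[N+:3](=[CH2:1])[O-:4].Br[C:2]#[CH:6]>>CC(C)(C)[N:3]1[CH2:1][CH:6]=[C:2](Br)[O:4]1`, how high is its barrier, and is that height one figure for every setting of the calculation?

Start with the bonds. Two bonds have to be made, C1-C6 and O4-C2, and no bond has to be broken outright: C1-N3 drops to a single bond, and C6-C2 drops from a triple to a double bond.

Now look at where those atoms stand in the two reactants. In the nitrone, C1 is a methylene end joined by a double bond to N3, and N3 also carries the tert-butyl group and O4. As drawn, N3 bears a formal plus charge and O4 a formal minus charge. So the nitrone offers a chain of three atoms, C1, N3 and O4, with C1 and O4 as its two ends. In bromoacetylene, C2 carries the bromine, C6 carries the hydrogen, and the triple bond joins them. That gives two ends on one side and two carbons on the other, and the drawn pairing puts C1 on C6 and O4 on C2.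

Follow that pairing through and the product comes into view. C1 is now a methylene group between N3 and C6. C6 keeps its hydrogen and is doubly bonded to C2, and C2 holds the bromine and O4. The bromine therefore ends up on the carbon bonded to oxygen. Reading round the product, the atoms N3, C1, C6, C2 and O4 make a ring of five atoms. The formal charges are gone from the drawn product, and the tert-butyl group stays on N3 with none of its bonds changing.

C1-C6 and O4-C2 form in the same step, and at the saddle point the reacting atoms form a ring of five atoms. What does it cost to reach that saddle point?

Energies are electronic, at B3LYP-D3(BJ)/def2-SVP; the barrier is counted from the complex of the two partners; each number in a solvent rests on single points at the gas-phase geometries and is set against the gas phase; 0.5 kcal/mol or less counts as about the same. The calculation finds a barrier of 11.6 kcal/mol in the gas phase. Acetonitrile raises the barrier by 1.4 kcal/mol in the conductor-like model and raises it by 0.3 kcal/mol in SMD: the second counts as about the same as in the gas phase. Toluene raises the barrier by 0.8 kcal/mol in the conductor-like model and leaves it unchanged to the tenth of a kcal/mol in SMD: the second counts as about the same as in the gas phase. Of the two solvents in the conductor-like model, acetonitrile gives the higher barrier, by 0.6 kcal/mol. Charges are IAO charges. The labelled atoms are C1, N3 and O4 of the nitrone and C2 and C6 of bromoacetylene, and at them C1-C6 and O4-C2 form, C1-N3 drops to a single bond, and C6-C2 drops from a triple to a double bond. Signs aside, the labelled atoms bear 0.25 e less charge at the transition state than at the reactant end of the path. In every 100 steps computed alike whose labelled atoms bear over 0.10 e less charge, signs aside, at the transition state, acetonitrile in the conductor-like model lowers the barrier in 31, raises it in 33 and leaves it about the same in 36: this step belongs to the 33 with the higher barrier; in SMD acetonitrile leaves this step's barrier about the same.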